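In `Br[c:6]1[cH:4][cH:7]o[cH:8]1.c1coc([CH:1]=[O:5])n1>>Br[C:6]1=[CH:4][C@H:7]2O[C@@H:8]1[O:5][C@@H:1]2c1ncco1`, bromine sits on C6 of the furan ring, and C6 stands between C4 and C8. C7 and C8 are the two ring carbons bonded to the ring oxygen, so C8 has the bromine-bearing carbon next to it, while C7 has C4, which carries hydrogen. C1 is the aldehyde carbon of the other molecule, doubly bonded to O5 and attached to the ring carbon that lies between the oxygen and the nitrogen of a second five-membered ring. The drawn product holds two new bonds, C7-C1 and C8-O5. C1-O5 drops to a single bond, C4-C6 rises to a double bond, and C7-C4 and C6-C8 drop to single bonds. As drawn, from left to right, this step is a hetero-Diels-Alder reaction of a diene with a heterodienophile.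

The saddle point of this step is exo, and there the reacting atoms form a ring of six atoms. It and the minima on both sides were optimised at B3LYP-D3(BJ)/def2-SVP in the gas phase; every other level below is a single point on those geometries. How high is the barrier at the level of the optimisation, what reaction energy stands beside it, and how far do both numbers differ at the other levels? Unless something else is named, barriers are counted from the separated molecules and given in electronic energy, in the gas phase, at B3LYP-D3(BJ)/def2-SVP. The calculation gives a barrier of 22.6 kcal/mol at B3LYP-D3(BJ)/def2-SVP in the gas phase, in electronic energy, above the separated molecules. Beside it stands a 5.3 kcal/mol reaction energy at B3LYP-D3(BJ)/def2-SVP in the gas phase, in electronic energy, between the separate, relaxed molecules of the two sides.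

The single points open with a barrier of 29.0 kcal/mol at B3LYP/def2-SVP//B3LYP-D3(BJ)/def2-SVP in the gas phase, in electronic energy, above the separated molecules. With it goes an 11.5 kcal/mol reaction energy at B3LYP/def2-SVP//B3LYP-D3(BJ)/def2-SVP in the gas phase, in electronic energy, between the separate, relaxed molecules of the two sides. In electronic energy in the gas phase, the change from B3LYP-D3(BJ)/def2-SVP to B3LYP/def2-SVP//B3LYP-D3(BJ)/def2-SVP raises the barrier, counted from the separated molecules, by 6.4 kcal/mol. A change of basis set brings a barrier of 27.6 kcal/mol at B3LYP/6-31G(d)//B3LYP-D3(BJ)/def2-SVP in the gas phase, in electronic energy, above the separated molecules. Its counterpart for the whole step is a 9.3 kcal/mol reaction energy at B3LYP/6-31G(d)//B3LYP-D3(BJ)/def2-SVP in the gas phase, in electronic energy, between the separate, relaxed molecules of the two sides. In electronic energy in the gas phase, the change from B3LYP-D3(BJ)/def2-SVP to B3LYP/6-31G(d)//B3LYP-D3(BJ)/def2-SVP raises the barrier, counted from the separated molecules, by 5.0 kcal/mol.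

A further functional on the basis set of the optimisation yields a barrier of 18.2 kcal/mol at PBE0-D3(BJ)/def2-SVP//B3LYP-D3(BJ)/def2-SVP in the gas phase, in electronic energy, above the separated molecules. Paired with it is a -3.0 kcal/mol reaction energy at PBE0-D3(BJ)/def2-SVP//B3LYP-D3(BJ)/def2-SVP in the gas phase, in electronic energy, between the separate, relaxed molecules of the two sides. In electronic energy in the gas phase, the change from B3LYP-D3(BJ)/def2-SVP to PBE0-D3(BJ)/def2-SVP//B3LYP-D3(BJ)/def2-SVP lowers the barrier, counted from the separated molecules, by 4.4 kcal/mol. Yet another functional on that basis set yields a barrier of 23.3 kcal/mol at ωB97X-D/def2-SVP//B3LYP-D3(BJ)/def2-SVP in the gas phase, in electronic energy, above the separated molecules. Paired with it is a 0.6 kcal/mol reaction energy at ωB97X-D/def2-SVP//B3LYP-D3(BJ)/def2-SVP in the gas phase, in electronic energy, between the separate, relaxed molecules of the two sides. In electronic energy in the gas phase, the change from B3LYP-D3(BJ)/def2-SVP to ωB97X-D/def2-SVP//B3LYP-D3(BJ)/def2-SVP moves the barrier, counted from the separated molecules, by 0.7 kcal/mol: the two values count as about the same.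

Last comes a level that changes functional and basis set at once, with a barrier of 23.6 kcal/mol at M06-2X/def2-TZVP//B3LYP-D3(BJ)/def2-SVP in the gas phase, in electronic energy, above the separated molecules. The step as a whole stands at a 1.3 kcal/mol reaction energy at M06-2X/def2-TZVP//B3LYP-D3(BJ)/def2-SVP in the gas phase, in electronic energy, between the separate, relaxed molecules of the two sides. In electronic energy in the gas phase, the change from B3LYP-D3(BJ)/def2-SVP to M06-2X/def2-TZVP//B3LYP-D3(BJ)/def2-SVP moves the barrier, counted from the separated molecules, by 1.0 kcal/mol: the two values count as about the same.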